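Two bonds have to be made and none has to be broken in `N#Cc1ccc([N:8]=[N+:4]=[N-:2])cc1.O=C[CH:6]=[CH2:9]>>N#Cc1ccc([N:8]2[N:4]=[N:2][C@@H:6](C=O)[CH2:9]2)cc1`: N8-C9 forms between the azide nitrogen that bears the aromatic ring and the methylene end of the carbon-carbon double bond, and N2-C6 forms between the terminal azide nitrogen and the alkene carbon that bears the aldehyde group. One reactant is an aryl azide, a chain of three nitrogens in which N8 is bonded to a benzene ring and doubly bonded to N4, and N4 is doubly bonded to N2, with a formal positive charge on N4 and a formal negative charge on N2. The benzene ring carries a cyano group on the carbon opposite N8. The other reactant is acrolein: C9 is a methylene carbon doubly bonded to C6, and C6 bears one hydrogen and the aldehyde group. N8-N4 drops to a single bond, and C9-C6 drops to a single bond as well. The formal charges on N4 and N2 disappear. The product contains a new ring of five atoms, with a double bond between N4 and N2. In it N8 bears the aryl group and three single bonds in all, C9 is a ring methylene group, and C6 is a stereocentre bearing the aldehyde group and one hydrogen.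

For this reaction's class there is a card (the numbers of one class's reactions, counted together), made from 33 reactions that we computed ourselves; as drawn, each is a 1,3-dipolar cycloaddition of an azide to an alkene; they all pair an azide with a monosubstituted alkene; the card takes, of each reaction, the path that bonds the substituted carbon of the alkene to the terminal nitrogen of the azide. All energies here are electronic, at ωB97M-V/def2-TZVP//B3LYP-D3(BJ)/def2-SVP in the gas phase, and a barrier is measured from the separated molecules. On the card the middle eight tenths of the barriers run from 16.0 kcal/mol to 23.8 kcal/mol, around a median of 18.4 kcal/mol. The card checks itself: one member is left out and estimated by the median of the rest, and so each in turn; the mean miss is 2.7 kcal/mol, and for 45% of the members the estimate comes within two kcal/mol. Made without this reaction, the estimate is 18.5 kcal/mol. Calculated, this reaction's barrier is 17.2 kcal/mol. That lies inside the span of the card's middle eight tenths. The estimate stands 1.3 kcal/mol too high, which is smaller than the 2.7 kcal/mol that the card errs by on the mean. At the saddle point, N8-C9: between 2.03 Å and 2.17 Å in eight of ten of the card's reactions, 2.11 Å by the card's estimate, 2.06 Å in the calculation; N2-C6: between 2.13 Å and 2.25 Å in eight of ten of the card's reactions, 2.19 Å by the card's estimate, 2.25 Å in the calculation. Of the two forming bonds, estimate and calculation have the same one as the longer: N2-C6.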